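A: Take the bonds as drawn: `[CH:4](c1cc(cc(F)c1NS(=O)(=O)C)CNC(=O)CCc1ccc(cc1)C(C)(C)C)=[CH2:5].[C:6](C)(C)C>>c1c(ccc(C(C)(C)C)c1)CCC(NCc1cc(c(NS(C)(=O)=O)c(F)c1)[CH:4][CH2:5][C:6](C)(C)C)=O`. C5-C6 forms, and the drawing marks no bond that breaks. C5-C4 turns into a single bond.

B: What stands on the three reacting atoms?

A: C6 is the radical carbon of the tert-butyl radical and bears three methyl groups. C5 is a methylene carbon with two hydrogens. C4 bears one hydrogen and the arene ring.

B: And what stands on that ring near C4?

A: The ring carbon next to the one bearing C4 carries the nitrogen of the methanesulfonyl amide, and the ring carbon beyond that carries fluorine. The side chain with the other amide group stands meta to C4.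

B: Where is the unpaired electron in the product as drawn?

A: On C4, which keeps its hydrogen and its ring. In kind, the step is an attack of a carbon radical on the methylene end of a vinyl arene.

B: Then the open questions concern the saddle point. How far apart are C5 and C6 there? And does C5-C4 look like a double bond or a single bond?

A: The optimised transition state has C5-C6 of length 2.37 Å at the saddle point and C5-C4 at 1.35 Å in the transition structure.

B: What are the reference lengths on either side?

A: The calculation sets C5-C4 at 1.33 Å at the reactant end of the path beside C5-C4 of length 1.49 Å in the path's last minimum. For the new bond it has C5-C6 at 1.55 Å at the product end of the path.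

B: How high does the barrier lie, then?

A: Now the energies: the measure is gas-phase free energy (1 atm, 298 K, Grimme's treatment of low modes), from the two partners' complex. The source of structures and energies is OrbMol v2 (a neural network potential). The addition of the tert-butyl radical has a barrier that comes to 4.4 kcal/mol. The barrier counts from one arrangement and conformer of the partners, and a lower one may exist.

B: And where does the step finish?

A: The calculation puts it at a reaction energy of -25.4 kcal/mol from start to end of the path. The potential imitates ωB97M-V in def2-TZVPD.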